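The trifluoroacetyl member: `O=C(c1ccc([C:4]#[N+:5][S-:8])cc1)C(F)(F)F.Cl[C:7]#[CH:6]>>O=C(c1ccc(-[c:4]2[n:5][s:8][cH:6][c:7]2Cl)cc1)C(F)(F)F`. The methoxymethyl member: `COCc1ccc([C:4]#[N+:5][S-:8])cc1.Cl[C:7]#[CH:6]>>COCc1ccc(-[c:4]2[n:5][s:8][cH:6][c:7]2Cl)cc1`.

One class holds both reactions shown: taken from left to right as drawn, either one is a 1,3-dipolar cycloaddition of a nitrile sulfide to an alkyne.

A single group differs between the two structures: the trifluoroacetyl member carries a trifluoroacetyl group at the position where the methoxymethyl member carries a methoxymethyl group. On the left-hand side of each reaction stand two molecules. One is the nitrile sulfide: C4 is attached to a benzene ring and joined by a triple bond to N5, and N5 is bonded to S8, with a formal positive charge on N5 and a formal negative charge on S8. The other is the alkyne, whose triple bond joins C7, which bears the chlorine, to C6, which bears a hydrogen. On the right-hand side of each reaction stands one molecule, with a five-membered ring of C4, N5, S8, C6 and C7. Two bonds form: C4-C7 and S8-C6. No pair of bonded atoms is parted: C4-N5 and C7-C6, drawn as triple bonds on the left-hand side, stand as ring bonds on the right-hand side, and the formal charges are gone. The changed group sits on the benzene ring, opposite the ring carbon that bears C4, on both sides of each reaction. It stands on none of the atoms whose bonds change and next to none of them: the benzene ring lies between the group and C4. The atom that ties the group to the ring is a carbonyl carbon in the trifluoroacetyl member and a methylene carbon in the methoxymethyl member.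

Either member's reaction energy is a difference between the separate, relaxed molecules of the two sides: right-hand side less left-hand side; two reaction energies within 1.0 kcal/mol of each other are too close to call; otherwise the more negative one is named as the lower; the reaction energies compared are electronic ones, from the single level B3LYP-D3(BJ)/def2-SVP; reactants and products keep their gas-phase structures, and the solvent model is applied to these in a single-point calculation.

The trifluoroacetyl member's reaction energy in the gas phase amounts to -84.7 kcal/mol, the methoxymethyl member's to -83.4 kcal/mol; the trifluoroacetyl member's reaction energy is the lower of the two, by 1.3 kcal/mol.

For the reaction energy in a conductor-like polarizable continuum model of toluene the calculation returns -83.4 kcal/mol for the trifluoroacetyl member and -81.8 kcal/mol for the methoxymethyl member; the trifluoroacetyl member's reaction energy is the lower of the two, by 1.6 kcal/mol.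

The methoxymethyl member's reaction energy less the trifluoroacetyl member's equals the energy of an exchange on paper, in which the methoxymethyl member's reaction runs forwards and the trifluoroacetyl member's backwards.

The trifluoroacetyl member's reaction energy shifts by +1.3 kcal/mol between the gas phase and the conductor-like model of toluene; the methoxymethyl member's shifts by +1.6 kcal/mol; the difference between the two changes by 0.3 kcal/mol, from +1.3 kcal/mol to +1.6 kcal/mol.

For 434 counted pairs from 325 reactions of the class, this change of medium shifts a reaction energy by 1.8 kcal/mol and the difference within a pair by 0.2 kcal/mol, median sizes; in eight pairs out of ten the difference changes by at most 0.5 kcal/mol; ranking is possible in the gas phase for 229 pairs: in the conductor-like model of toluene the ranking comes out the same in 209, opposite in none, too close to call in 20; this pair was itself counted for the class.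

On a further pair from this class, the difference in the conductor-like model of toluene can be put equal to the one in the gas phase, a rule that is off by 0.5 kcal/mol or less eight times out of ten; the lower member stays the lower in 209 of 229 pairs that can be ranked; a difference changes by 0.2 kcal/mol in the median, a reaction energy on its own shifts by 1.8 kcal/mol: at least twice as much; the counts compare one setting with the other and give no verdict on the continuum model.

For this pair the rule is off by 0.3 kcal/mol, a miss within the 0.5 kcal/mol that covers eight pairs in ten; the ranking is the same both times: the trifluoroacetyl member lies lower in the gas phase and in the conductor-like model of toluene.

How often such an estimate holds was counted on some computed cases of the class; for further cases it may hold less often.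

With the geometries unchanged, a better level, ωB97M-V/def2-TZVP, gives gas-phase reaction energies of -92.5 kcal/mol for the trifluoroacetyl member and -90.2 kcal/mol for the methoxymethyl member.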